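The bonds to be made in `CC(=O)[CH:3]=[N+:6]=[N-:4].CC[CH:9]=[S:2]>>CC[C@@H:9]1[N:4]=[N:6][C@@H:3](C(C)=O)[S:2]1` are C3-S2 and N4-C9, and C3-N6 and S2-C9 each drop to a single bond. As drawn, from left to right, this step is a 1,3-dipolar cycloaddition of a diazo compound to a thiocarbonyl group. The left-hand molecule is diazoacetone: C3 carries one hydrogen and an acetyl group and is doubly bonded to N6, which bears a formal positive charge and is doubly bonded to the terminal N4, which bears a formal negative charge. The right-hand molecule is propanethial, a thioaldehyde: C9 carries one hydrogen and an ethyl group and is doubly bonded to S2. The product is a five-membered ring with the atoms in the sequence S2, C3, N6, N4, C9, and with a double bond between N6 and N4. It has no formal charges. In this ring, C3 carries the hydrogen and the acetyl group, and C9 carries the hydrogen and the ethyl group. Both carbons are stereocentres, each drawn with a defined configuration. As its zero a barrier has the separated molecules; the geometries are those optimised in the gas phase, and a solvent model enters by single-point energies on them; all barriers rest on electronic energies from B3LYP-D3(BJ)/def2-SVP. This step's barrier stands at 5.0 kcal/mol in the gas phase and at 6.6 kcal/mol in a conductor-like polarizable continuum model of acetonitrile, and the shift is +1.6 kcal/mol. Among the steps counted for the class, 46 in all, the same change of medium shifts the barrier by +1.8 kcal/mol in the median, and by +0.8 kcal/mol to +2.6 kcal/mol in eight of ten; this step belongs to those counted and lies within that span. Where a further step of this class comes in, to get the barrier in the conductor-like model of acetonitrile, add 1.8 kcal/mol to the one in the gas phase, the margin being 1.0 kcal/mol (so far does the span reach from its median); no error of a continuum model is in that margin, only the spread of the shift; with 1.0 kcal/mol of margin on 1.8 kcal/mol, eight cases of ten share the sign of the shift, while its size runs from +0.8 kcal/mol to +2.6 kcal/mol. Taking this step as the case, 5.0 kcal/mol plus 1.8 kcal/mol is 6.8 kcal/mol, while the conductor-like model of acetonitrile gives 6.6 kcal/mol, a distance of 0.2 kcal/mol, inside the margin; the barrier in the gas phase, left as it is, lies 1.6 kcal/mol from the value computed in the conductor-like model of acetonitrile.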